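`C[C:2]([C@@H]1[NH:6][CH2:7]1)=[O:3]`

Student: If I swap the methyl group on the carbonyl carbon of this acyl aziridine for an ethynyl group, what happens to the double hydrogen shift?

Tutor: Begin with what both reactions share. Each reactant has a three-membered ring of two carbons and one nitrogen, and a ketone carbon, C2, hangs on one ring carbon. The methyl member is `CC(=O)[C@H]1CN1`, the ethynyl member is `C#CC(=O)[C@H]1CN1`. With labels, the methyl case is written `C[C:2]([C@@H]1[NH:6][CH2:7]1)=[O:3]>>C[C@H:2]([C@@H]1[N:6]=[CH:7]1)[OH:3]`. Two hydrogens move in one step. H6 leaves N6 and goes to O3: N6-H6 breaks and O3-H6 forms. H7 leaves C7 and goes to C2: C7-H7 breaks and C2-H7 forms. In the drawn product the ketone has become an alcohol and the ring holds a double bond between C7 and N6. The reacting atoms form a ring of six atoms at the transition state.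

The one thing changed is the group on C2. That atom receives H7, so the change sits directly on an atom that gains a bond, next to O3, and further from N6 and C7. How high is each barrier? Which of the four bonds responds to the swap? Where does each step end?

For the energies, the level is ωB97M-V/def2-TZVP//B3LYP-D3(BJ)/def2-SVP in the gas phase and the energies are given in electronic energy, unless something else is named; a barrier is counted from the minimum at the reactant end of the path. In the calculation, going from the methyl member to the ethynyl member raises the barrier in electronic energy above the minimum at the reactant end of the path at ωB97M-V/def2-TZVP//B3LYP-D3(BJ)/def2-SVP in the gas phase by 1.1 kcal/mol, from 85.5 kcal/mol to 86.6 kcal/mol.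

Now the transition states. The varied group stands on C2. The bond to ask about is C2-H7, then its neighbour O3-H6, then the two that break. The optimised saddle point of the methyl member shows C2-H7 at 1.59 Å and O3-H6 at 1.04 Å and C7-H7 at 1.42 Å and N6-H6 at 1.69 Å at the transition state of the methyl member. For the ethynyl member it shows C2-H7 at 1.60 Å and O3-H6 at 1.03 Å and C7-H7 at 1.41 Å and N6-H6 at 1.73 Å at the transition state of the ethynyl member. Set side by side, the two members are about the same in the C2-H7 distance, the O3-H6 distance, the C7-H7 distance, the mean share of their change in bond order that the four forming and breaking bonds have made and the synchronicity, all at the transition state. One distance stands apart: N6-H6 at the transition state of the methyl member, 1.69 Å, is shorter than that bond at the transition state of the ethynyl member, 1.73 Å.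

How far has each bond come? Here bond orders are Wiberg bond orders in the IAO basis, at B3LYP-D3(BJ)/def2-SVP. Take the transfer of H6 in the methyl member: at the transition state of the methyl member, N6-H6 and O3-H6 are about equally far along. Against the transfer of H7, at the transition state of the methyl member, C2-H7 is less advanced than O3-H6, and at the transition state of the methyl member, C7-H7 is less advanced than N6-H6. Turn to the ethynyl member with the same questions: N6-H6 and O3-H6 are about equally far along at the transition state of the ethynyl member. Against the bonds to H7, at the transition state of the ethynyl member, C2-H7 is less advanced than O3-H6, and at the transition state of the ethynyl member, N6-H6 is further along than C7-H7. As for the place on the path, the transition state is late in both members.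

Where does each step end? Computed from minimum to minimum, the reaction energy in electronic energy between the minima at the two ends of the path at ωB97M-V/def2-TZVP//B3LYP-D3(BJ)/def2-SVP in the gas phase for the ethynyl member, 24.6 kcal/mol, is lower than that for the methyl member, 25.7 kcal/mol.

You may also want the barriers at the level of the geometries themselves. The methyl member has a barrier of 82.7 kcal/mol in electronic energy above the minimum at the reactant end of the path at B3LYP-D3(BJ)/def2-SVP in the gas phase for the methyl member. The ethynyl member has a barrier of 82.8 kcal/mol in electronic energy above the minimum at the reactant end of the path at B3LYP-D3(BJ)/def2-SVP in the gas phase for the ethynyl member.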